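`CC[C@@:7]1(C2CC2)[CH2:3][C:1](=O)[O:2]1>>CC[C:7](C1CC1)=[CH2:3].O=[C:1]=[O:2]`

`CCC[C@@:7]1(CC)[CH2:3][C:1](=O)[O:2]1>>CCC[C:7](CC)=[CH2:3].O=[C:1]=[O:2]`

Each of the two reactions drawn here, read from left to right, is a loss of carbon dioxide from a beta-lactone ([2+2] cycloreversion to an alkene).

Same in both: a four-membered ring made of C7, C3, C1 and O2. C1 is the carbonyl carbon and carries an oxygen outside the ring, C3 is a ring methylene, and C7 is a quaternary carbon bonded to O2 and C3. C7 also carries an ethyl group in both molecules. The bond changes are the same for the two reactions: C3-C1 breaks and C7-O2 breaks, which takes the ring apart. C3-C7 rises to a double bond, and O2-C1 rises to a double bond.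

The one change is the remaining group on C7. The cyclopropyl member has a cyclopropyl group there, attached through one of its ring carbons; the propyl member has an unbranched propyl group, attached through its terminal methylene. Either way, the group sits directly on a reacting atom, C7, which loses its bond to O2. No bond inside this group changes as drawn, and the three-membered ring of the cyclopropyl group stays closed.

Products: each reaction gives carbon dioxide, built from C1, O2 and the carbonyl oxygen, plus an alkene with a terminal methylene at C3. In that alkene, C7 bears the ethyl group and the varied group.

One set of geometries, from B3LYP-D3(BJ)/def2-SVP, serves both kinds of energy, and the harmonic frequencies come from there too; two barriers that lie 1.0 kcal/mol or less apart count as too close to call; the two barriers have one kind of zero: the reactant at its lowest located minimum; the numbers compared are barriers at B3LYP-D3(BJ)/def2-SVP in the gas phase; the zero-point-corrected energy is the electronic energy plus the zero-point energy of the harmonic vibrations.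

In electronic energy, the cyclopropyl member has a barrier of 31.4 kcal/mol and the propyl member one of 32.6 kcal/mol, a gap of 1.2 kcal/mol with the cyclopropyl member as the lower.

The cyclopropyl member comes to a barrier of 29.1 kcal/mol in the zero-point-corrected energy, the propyl member to one of 30.2 kcal/mol; between the two lies a gap of 1.1 kcal/mol, the cyclopropyl member being the lower.

The cyclopropyl member's barrier moves by -2.3 kcal/mol from electronic energy to the zero-point-corrected energy, the propyl member's by -2.4 kcal/mol; the gap, the propyl member's barrier less the cyclopropyl member's, goes from +1.2 kcal/mol to +1.1 kcal/mol: a move of 0.1 kcal/mol.

Taking the counted pairs of the class together, 196 pairs of 106 reactions, by size, the median move is 2.5 kcal/mol for a barrier and 0.2 kcal/mol for a gap, and eight gaps of ten move by 0.3 kcal/mol or less; the order that is called in electronic energy, in 151 pairs, stands in the zero-point-corrected energy in 145, is turned round in none and is too close to call in 6; the count holds this pair too.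

With a further pair of the class in view, the gap in electronic energy stands for the gap in the zero-point-corrected energy, give or take 0.3 kcal/mol in eight cases of ten; against a gap's 0.2 kcal/mol, a barrier's own median move is 2.5 kcal/mol: twice as much or more; the 0.3 kcal/mol comes from the spread of the gaps' moves and holds nothing of the error of the harmonic treatment.

With 0.1 kcal/mol, the move of this pair's gap lies within the 0.3 kcal/mol that eight of ten keep; the pair's order holds: the cyclopropyl member has the lower barrier in electronic energy and in the zero-point-corrected energy.

How often such an estimate holds was counted on some computed cases of the class; for further cases it may hold less often.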